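Notes to self on the rearrangement of `Clc1ccc([C@H:7]([O:9][CH:5]=[CH2:2])[CH:3]=[CH2:6])cc1` to `Clc1ccc(/[CH:7]=[CH:3]/[CH2:6][CH2:2][CH:5]=[O:9])cc1`.

The forecaster thought at once of a sigmatropic shift through a ring of six reacting atoms in the chair shape. What the drawings show is plain enough. O9 is bonded to C7 on one side and to the vinyl carbon C5 on the other. C7 also carries the chlorophenyl ring and the vinyl group made of C3 and C6. In going to the aldehyde, C2-C6 forms and O9-C7 breaks. The double bonds move round the ring of reacting atoms, and the oxygen ends up as a carbonyl oxygen on C5.

On the barrier, the forecaster reasoned that the aryl group on C7 would stabilise the character developing there as the carbon-oxygen bond loosens. It reasoned that the aryl group ends up conjugated with the new double bond in the product, and that this should pull the barrier below the usual figure for an unsubstituted ether of this kind. The chlorine was thought to be too remote to offset this by much.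

On the geometry, the forecaster pictured a dissociative saddle point, where the carbon-oxygen bond would be stretched while the new carbon-carbon contact would still be long. The forecaster argued that the aryl group on C7 should push things further toward bond breaking, so it expected both distances on the long side.

On the position of the saddle point, the forecaster judged that bond formation would still have most of its way to go, and that the product should lie much below the reactant. It concluded that the transition state would be early.

Now the calculation, starting with geometry. The breaking bond starts from an O9-C7 distance of 1.42 Å at the reactant end of the path. The optimised saddle point has an O9-C7 distance of 1.95 Å at the transition state. For this bond, the forecast of 2.02 Å for O9-C7 came out 0.07 Å too long, which counts as a hit. The other contact is the one that ends as a C2-C6 distance of 1.54 Å at the product end of the path. At the top of the path the structure shows a C2-C6 distance of 2.51 Å at the transition state. The forecast of 2.30 Å for C2-C6 came out 0.21 Å too short. The saddle point carries a single imaginary frequency of 351i cm-1, and of the stretching of the two forming and breaking bonds in the imaginary mode, O9-C7 makes up 52%.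

Next question: how high is the climb? A convention to fix for these notes: the level is B3LYP-D3(BJ)/def2-TZVP//B3LYP-D3(BJ)/def2-SVP in the gas phase and the energies are given in free energy (low modes after Grimme, 1 M), unless something else is named; a barrier is counted from the reactant at its lowest located minimum. The functionals are spread out here, which I want to remember: on the geometries optimised at B3LYP-D3(BJ)/def2-SVP, the saddle point's and those of the minima on both sides, the barrier in free energy (low modes after Grimme, 1 M) above the reactant at its lowest located minimum in the gas phase comes to 23.0 kcal/mol at B3LYP-D3(BJ)/def2-SVP, 30.0 kcal/mol at M06-2X/6-311+G(d,p), 30.3 kcal/mol at M06-2X/def2-TZVP, 29.5 kcal/mol at ωB97M-V/def2-TZVP and 21.1 kcal/mol at B3LYP-D3(BJ)/def2-TZVP. As to the height, the blind forecast of 25.0 kcal/mol for the barrier in free energy (low modes after Grimme, 1 M) above the reactant at its lowest located minimum at B3LYP-D3(BJ)/def2-TZVP//B3LYP-D3(BJ)/def2-SVP in the gas phase came out 3.9 kcal/mol too high. The other side of the path sits at a reaction energy of -21.3 kcal/mol in free energy (low modes after Grimme, 1 M) between the separate, relaxed molecules of the two sides at B3LYP-D3(BJ)/def2-TZVP//B3LYP-D3(BJ)/def2-SVP in the gas phase. I also checked a polar medium: going from the gas phase to the SMD (solvation model based on density) continuum model of acetonitrile at B3LYP-D3(BJ)/def2-SVP, in electronic energy, lowers the barrier, counted from the reactant at its lowest located minimum, by 1.9 kcal/mol.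

Last question: how far have the bonds come at the saddle point? One definition is needed: by bond order is meant the Wiberg bond order in the IAO basis, by charge the IAO charge, at B3LYP-D3(BJ)/def2-SVP. The two bonds that matter show a bond order of 0.40 for O9-C7 at the transition state and a bond order of 0.24 for C2-C6. In terms of progress, O9-C7 has made 57% of its change in bond order, whereas C2-C6 has made 24% of its change in bond order. On the sequence, along the path O9-C7 changes before C2-C6, and the path runs in one stage. The calculation also yields a synchronicity of 0.60 at the transition state. For the oxygen I note a charge of -0.33 e on O9 at the reactant end of the path and a charge of -0.43 e on O9 at the transition state. Averaging over both bonds, the two forming and breaking bonds have made 40% of their change in bond order on average. Regarding where the saddle point lies on the path, the blind forecast that the transition state would be early does not hold: the saddle point is central.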